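Bonds to make and break in `C[C:1](=[O:6])/[CH:9]=[CH:4]/C(F)(F)F.C1C[CH:5]=[CH:7]O1>>C[C:1]1=[CH:9][C@H:4](C(F)(F)F)[C@@H:5]2CCO[C@@H:7]2[O:6]1`: C4-C5 and O6-C7 are the two that form, and no link between two atoms is lost outright. C1-O6, C4-C9 and C5-C7 each drop to a single bond, while C9-C1 rises to a double bond. The chain O6, C1, C9, C4 belongs to `C[C:1](=[O:6])/[CH:9]=[CH:4]/C(F)(F)F`, with the methyl group on C1 and the trifluoromethyl group on C4. C5 and C7 are the two double-bonded carbons of `[CH:5]1=[CH:7]OCC1`, and C7 already carries the ring oxygen there. So O6 ends up on a carbon that holds a second oxygen. The new bonds close a six-membered ring of O6, C1, C9, C4, C5 and C7 in `CC1=C[C@H](C(F)(F)F)[C@@H]2CCO[C@@H]2O1`, fused to the five-membered ring that `C1=COCC1` brings along.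

The step drawn here, read from left to right, is a hetero-Diels-Alder reaction of a heterodiene with an alkene.

At the saddle point the reacting atoms form a ring of six atoms, and the transition state is endo. That saddle point and the minima on both sides were optimised at B3LYP-D3(BJ)/def2-SVP. Every other level in these notes is a single point on those geometries.

Open questions for later me: how high is the barrier at the geometry's own level? What does each single-point level put on it? What happens to the reaction energy? And how large is each shift, and in which direction?

Unless something else is named, an energy here is an electronic energy at B3LYP-D3(BJ)/def2-SVP in the gas phase and a barrier is counted from the separated molecules. The starting number is an 8.4 kcal/mol barrier in electronic energy above the separated molecules at B3LYP-D3(BJ)/def2-SVP in the gas phase. The calculation has, for the first single point, an 11.9 kcal/mol barrier in electronic energy above the separated molecules at PBE0-D3(BJ)/def2-TZVP//B3LYP-D3(BJ)/def2-SVP in the gas phase. Keeping the basis set of the geometry's own level and changing the functional, the step comes out with a 12.2 kcal/mol barrier in electronic energy above the separated molecules at ωB97X-D/def2-SVP//B3LYP-D3(BJ)/def2-SVP in the gas phase. Keeping that functional and changing the basis set, the step has a 15.6 kcal/mol barrier in electronic energy above the separated molecules at ωB97X-D/6-311+G(d,p)//B3LYP-D3(BJ)/def2-SVP in the gas phase.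

Now the two ends of the step, the separate reactants against the product. The geometry's own level assigns a -38.8 kcal/mol reaction energy in electronic energy between the separate, relaxed molecules of the two sides at B3LYP-D3(BJ)/def2-SVP in the gas phase. In the same order as the barriers, the list opens with a -40.2 kcal/mol reaction energy in electronic energy between the separate, relaxed molecules of the two sides at PBE0-D3(BJ)/def2-TZVP//B3LYP-D3(BJ)/def2-SVP in the gas phase. Next stands a -44.3 kcal/mol reaction energy in electronic energy between the separate, relaxed molecules of the two sides at ωB97X-D/def2-SVP//B3LYP-D3(BJ)/def2-SVP in the gas phase. The list closes with a -36.8 kcal/mol reaction energy in electronic energy between the separate, relaxed molecules of the two sides at ωB97X-D/6-311+G(d,p)//B3LYP-D3(BJ)/def2-SVP in the gas phase.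

Now the shifts in the barrier against the geometry's own level, in the same order of levels. To begin with, going from B3LYP-D3(BJ)/def2-SVP to PBE0-D3(BJ)/def2-TZVP//B3LYP-D3(BJ)/def2-SVP, in electronic energy in the gas phase, raises the barrier, counted from the separated molecules, by 3.5 kcal/mol. Second in line, going from B3LYP-D3(BJ)/def2-SVP to ωB97X-D/def2-SVP//B3LYP-D3(BJ)/def2-SVP, in electronic energy in the gas phase, raises the barrier, counted from the separated molecules, by 3.8 kcal/mol. And third, going from B3LYP-D3(BJ)/def2-SVP to ωB97X-D/6-311+G(d,p)//B3LYP-D3(BJ)/def2-SVP, in electronic energy in the gas phase, raises the barrier, counted from the separated molecules, by 7.2 kcal/mol.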